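`FC(F)(F)[C:5]#[N+:7][O-:2].O=C1CCC[CH:9]=[C:8]1Cl`

Five atoms make up the ring in which the bonds change: C5, N7 and O2 from one molecule, C8 and C9 from the other. The first molecule is the nitrile oxide `[O-:2][N+:7]#[C:5]C(F)(F)F`. In it C5 is triply bonded to N7, and N7 is bonded to O2; as drawn, N7 carries a formal positive charge and O2 a formal negative charge. The one substituent on C5 is the trifluoromethyl group. The second molecule is the chlorinated cyclohexenone `O=C1CCC[CH:9]=[C:8]1Cl`. Its ring holds six carbon atoms: the carbonyl carbon, three methylene groups, C9 and C8. C8 and C9 share the ring's double bond. C8 stands next to the carbonyl carbon and bears the chlorine atom, while C9 bears one hydrogen atom and is joined to a methylene group.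

Two bonds form in this step: C5-C9 joins the nitrile oxide's carbon to the hydrogen-bearing alkene carbon, and O2-C8 joins its oxygen to the chlorine-bearing alkene carbon. In the same step C5-N7 drops to a double bond and C9-C8 drops to a single bond. N7 stays bonded to O2, and the drawn product carries no formal charges.

The product is `O=C1CCC[C@@H:9]2[C:5](C(F)(F)F)=[N:7][O:2][C@:8]12Cl`, a fused bicycle. Its five-membered ring runs through C5, N7, O2, C8 and C9, and it shares C8 and C9 with the original six-membered ring. The trifluoromethyl group stays on C5, which is now a ring carbon double-bonded to N7. The chlorine atom stays on C8, which also carries O2, C9 and the carbonyl carbon. C9 keeps its hydrogen atom and its methylene neighbour. The carbonyl group and the three methylene groups are unchanged, and the product is drawn with a defined configuration at C8 and C9.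

For this reaction's class there is a card, counted over 51 reactions that we computed ourselves; as drawn, each is a 1,3-dipolar cycloaddition of a nitrile oxide to an alkene, and each has a path that joins its two ends; all of them pair a nitrile oxide with a cyclic enone, and vary in the group on the nitrile oxide's carbon and in the group on the double-bond carbon beside the carbonyl carbon of the cyclohexenone. A barrier counts from the separated molecules; all energies are electronic, at ωB97M-V/def2-TZVP//B3LYP-D3(BJ)/def2-SVP in the gas phase. On the card the middle eight tenths of the barriers run from 8.6 kcal/mol to 14.5 kcal/mol, around a median of 12.2 kcal/mol. As an estimate for a member left out, the median of the others has a mean absolute error of 2.0 kcal/mol; for 57% of the members it lies within two kcal/mol. This reaction's own estimate, made without it, is 12.1 kcal/mol. The barrier from the calculation itself is 13.2 kcal/mol. That lies inside the span of the card's middle eight tenths. The estimate came out 1.1 kcal/mol too low, a miss smaller than the card's mean error of 2.0 kcal/mol. At the saddle point, for C5-C9 eight of ten of the card's reactions have 2.12 Å to 2.28 Å, the card estimates 2.21 Å, and the calculation gives 2.10 Å; for O2-C8 eight of ten of the card's reactions have 2.20 Å to 2.56 Å, the card estimates 2.31 Å, and the calculation gives 2.56 Å. Judged by how far the bond changes have come, the transition state is early.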